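`Fc1cc(F)cc([CH2:4][OH:3])c1.C[C:7](C(F)(F)F)=[O:6]>>Fc1cc(F)cc([CH:4]=[O:3])c1.C[C@@H:7](C(F)(F)F)[OH:6]`

`Brc1ccc([CH2:4][OH:3])cc1.C[C:7](C(F)(F)F)=[O:6]>>Brc1ccc([CH:4]=[O:3])cc1.C[C@@H:7](C(F)(F)F)[OH:6]`

The pair shown is made of two reactions of a single class: from left to right as drawn, an uncatalysed transfer of two hydrogens from an alcohol to a carbonyl group each time.

The 3,5-difluorophenyl member and the 4-bromophenyl member share one partner on the left-hand side, a ketone whose carbonyl carbon C7 bears a methyl group and a trifluoromethyl group and is double-bonded to O6. They also share one product on the right-hand side, the secondary alcohol derived from that ketone. The other molecule on the left-hand side is in each member a primary benzylic alcohol, in which C4 carries H4, the hydroxyl oxygen O3 with its hydrogen H3, and an aryl group. The other molecule on the right-hand side is the aryl aldehyde. The right-hand side has two bonds that the left-hand side lacks, H4-C7 and H3-O6. Two bonds of the left-hand side are gone, H4-C4 and O3-H3. C4-O3 rises to a double bond, and C7-O6 drops to a single bond. The one group that is changed is the aryl group: 3,5-difluorophenyl in one member, 4-bromophenyl in the other. On each side it stands directly on C4, an atom whose bonds change, in the alcohol on the left and in the aldehyde on the right. The halogens lie further off on the ring: two fluorine atoms meta to the ring carbon bonded to C4 in the 3,5-difluorophenyl member, one bromine atom para to that carbon in the 4-bromophenyl member.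

The four numbers rest on the structures optimised in the gas phase; only the medium changes; the reaction energies stay electronic and at B3LYP-D3(BJ)/def2-SVP; which member has the lower, that is the more negative, reaction energy is said only for differences above 1.0 kcal/mol; one definition serves both members: right-hand side less left-hand side, taken between the separate, relaxed molecules of the two sides.

The 3,5-difluorophenyl member has a reaction energy of -7.9 kcal/mol in the gas phase, the 4-bromophenyl member one of -9.2 kcal/mol: the 4-bromophenyl member is lower in reaction energy by 1.3 kcal/mol.

The reaction energies in a conductor-like polarizable continuum model of acetonitrile are -7.6 kcal/mol (the 3,5-difluorophenyl member) and -9.1 kcal/mol (the 4-bromophenyl member); the difference comes to 1.5 kcal/mol, and the lower value belongs to the 4-bromophenyl member.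

The difference, the 4-bromophenyl member's reaction energy less the 3,5-difluorophenyl member's, is what a formal exchange would cost or give: the 4-bromophenyl member's reaction forwards together with the 3,5-difluorophenyl member's backwards.

As the medium changes, the 3,5-difluorophenyl member's reaction energy shifts by +0.3 kcal/mol, the 4-bromophenyl member's by +0.1 kcal/mol; the difference between the two changes by 0.2 kcal/mol, from -1.3 kcal/mol to -1.5 kcal/mol.

For 242 pairs from 215 reactions of the class, one reaction energy shifts by 0.8 kcal/mol and a pair's difference by 0.5 kcal/mol (median sizes); in eight pairs out of ten the difference changes by 1.1 kcal/mol at most; a lower member can be named in the gas phase in 153 pairs: in the conductor-like model of acetonitrile the same member is lower in 143, the other in none, and the call is too close in 10; this pair was itself counted.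

If the pair is a new one of this class, take the difference in the conductor-like model of acetonitrile to be its value in the gas phase: within 1.1 kcal/mol of that value eight times out of ten; the ranking is kept in 143 of 153 ranked pairs; the 0.5 kcal/mol of a difference compares with 0.8 kcal/mol for a reaction energy on its own: larger, though not double; the accuracy of the continuum model is not what these counts test.

Held against that rule, this pair's difference changes by 0.2 kcal/mol, within the rule's 1.1 kcal/mol; the 4-bromophenyl member stays the lower member, in the gas phase and in the conductor-like model of acetonitrile.

How often such an estimate holds was counted on some computed cases of the class; for further cases it may hold less often.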